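`CO[C:3](=[CH2:7])[O:2][CH2:9]/[CH:8]=[CH:1]/NC(C)=O>>CO[C:3]([CH2:7][C@H:1](NC(C)=O)[CH:8]=[CH2:9])=[O:2]`

Of the carbon-oxygen bond between the allylic methylene group and the ketene acetal oxygen, and the carbon-carbon bond between the terminal methylene of the ketene acetal and the alkene carbon that bears the acetamide nitrogen, which has come furthest at the transition state?

As drawn, the reactant is an allyl ether of a methyl ketene acetal whose alkene carries an acetamide group. The product is a methyl ester with a vinyl group and the acetamide on one carbon. C7-C1 forms and O2-C9 breaks, and the reacting atoms form a ring of six atoms, a boat, at the transition state.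

In the order reactant end of the path, transition state, product end, the bonds that change have these Wiberg orders (IAO basis, at B3LYP-D3(BJ)/def2-SVP): C7-C1 0.00, 0.20, 0.98; O2-C9 0.92, 0.40, 0.00; C3-O2 1.05, 1.34, 1.80; C9-C8 1.03, 1.41, 1.97; C7-C3 1.74, 1.50, 0.97; C8-C1 1.82, 1.46, 1.01.

O2-C9 joins the acetal oxygen to the allylic methylene carbon, and C7-C1 joins the acetal methylene carbon to the carbon next to nitrogen. In the calculation, among the bonds that form or break the one furthest along at the transition state is O2-C9, which breaks, at 57% of its change in bond order; the one least far along is C7-C1, which forms, at 21%.

The synchronicity at the transition state is 0.53: it is counted only over the bonds that form or break (C7-C1 and O2-C9), not over those that only change their order, and 1 would mean that all of them have gone through the same share of their change in bond order.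

The IAO charges on the labelled atoms, at B3LYP-D3(BJ)/def2-SVP, in e, again at the reactant end of the path, the transition state and the product end: C7 -0.46, -0.40, -0.30; C3 0.39, 0.43, 0.51; O2 -0.35, -0.47, -0.45; C9 -0.03, -0.12, -0.30; C8 -0.21, -0.23, -0.13; C1 -0.02, 0.03, -0.01.

O2 is the oxygen between the acetal carbon C3 and the allylic carbon C9, and it is the carbonyl oxygen of the ester in the product. By the computed charges, the largest shift toward negative charge among the labelled atoms on the way to the transition state is O2's: 0.12 e.

Reactant end of the path, transition state, product end: in that order, the sum of the Wiberg orders of the changing bonds that end at one atom: O2 (O2-C9 and C3-O2): 1.97, 1.74, 1.80, the transition state's neither the lowest nor the highest of the three by as much as 0.10.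

For the passage of the allyl ketene acetal through the boat ring to the ester, the calculation finds a 25.2 kcal/mol barrier in electronic energy above the reactant at its lowest located minimum at ωB97M-V/def2-TZVP//B3LYP-D3(BJ)/def2-SVP in the gas phase.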